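The bonds to be made and broken can be read from the drawing: `[CH2:7]=[N+:8]=[N-:6].CO/[CH:2]=[CH:1]/C>>CO[C@@H:2]1[N:6]=[N:8][CH2:7][C@H:1]1C`. The step drawn here, read from left to right, is a 1,3-dipolar cycloaddition of a diazo compound to an alkene. The left side holds two molecules. One is diazomethane, a three-atom chain with the methylene carbon C7 at one end, N8 in the middle with a formal plus charge, and N6 at the other end with a formal minus charge. The other is a methyl enol ether, an open-chain alkene drawn trans, with C1 and C2 as its double-bonded carbons. The right side holds one molecule, a five-membered ring with a nitrogen-nitrogen double bond. C7-C1 and N6-C2 are the new bonds on the product side. C7-N8 drops to a single bond, and C1-C2 drops to a single bond. No pair of atoms bonded on the left is separated on the right. The formal charges on N8 and N6 are gone. C2, the carbon that takes N6, carries the methoxy group, and C1, the carbon that takes C7, carries the methyl group. Both C1 and C2 are drawn as stereocentres on the product side. Each reaction energy is the difference between the separate, relaxed molecules of the two sides: what the product side has, less what the reactant side has; in this class two molecules become one; geometries, harmonic frequencies and energies are all computed at B3LYP-D3(BJ)/def2-SVP in the gas phase. The correction of this step is +5.3 kcal/mol: its reaction energy is -31.5 kcal/mol in electronic energy and -26.2 kcal/mol with zero-point energy. The correction is a change in zero-point energy, the energy that every vibration keeps even at absolute zero: two molecules end as one, so free motion has turned into further vibrations, and the product side holds more zero-point energy. Leaving the class aside and counting all 22,029 computed steps in which two molecules become one, none larger than 28 non-hydrogen atoms, the middle one of the corrections is +4.5 kcal/mol; four in five stay between +3.4 kcal/mol and +5.6 kcal/mol; for a similar step of a class not counted here: add 4.5 kcal/mol to its electronic reaction energy; margin 1.1 kcal/mol. That count is mostly of cycloadditions, though, and a whole class of any kind can lie outside its margin. In this class by itself 719 steps are counted: a median correction of +4.9 kcal/mol, with four in five from +4.1 kcal/mol to +5.6 kcal/mol; this step's own correction lies inside that range. The reaction energy with zero-point energy of a further step of this class is estimated by its electronic reaction energy plus 4.9 kcal/mol, the margin being 0.8 kcal/mol (how far that range reaches from its median); what the margin covers is the correction's spread, not the error of a reaction energy. On this step, by the count of molecules alone, -31.5 kcal/mol plus 4.5 kcal/mol gives -27.0 kcal/mol, 0.8 kcal/mol from the computed -26.2 kcal/mol: inside the count's margin of 1.1 kcal/mol. The class's rule on this step: -31.5 kcal/mol plus 4.9 kcal/mol gives -26.6 kcal/mol, 0.4 kcal/mol from the computed -26.2 kcal/mol, inside the class's margin of 0.8 kcal/mol; here the class's rule comes nearer.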